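The reactant `[CH2:3]=[C:6](C)N[C:1](=C)[C:7](=O)O` is a secondary amine whose nitrogen carries two alkenyl groups. On one side stands C1, which bears a terminal methylene group and the carboxyl carbon C7. On the other side stands C6, which bears a methyl group and is doubly bonded to the terminal methylene carbon C3. The product `C=[C:1]1N[C@@:6]1(C)[CH2:3][C:7](=O)O` holds a three-membered ring made of C1, the nitrogen and C6; the methylene group on C1 is kept, and C6 now carries the methyl group and a carboxymethyl arm. With labels the step is `C=[C:1](N[C:6](C)=[CH2:3])[C:7](=O)O>>C=[C:1]1N[C@@:6]1(C)[CH2:3][C:7](=O)O`. To get from one drawing to the other, C7-C3 forms, C1-C6 forms, C7-C1 breaks, and C6-C3 drops to a single bond. The reacting atoms C1, C7, C3 and C6 form a ring of four atoms at the transition state.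

From the structures alone, a forecaster expected a costly step. The forecaster reasoned that cutting a carbon-carbon single bond to a carboxyl carbon is expensive, and it reasoned that the migrating group would have to pass through a poorly stabilised bridged arrangement. The forecaster judged the small-ring product to be high in energy, so the barrier should lie above those of ordinary pericyclic reactions. On the sequence, the forecaster pictured the nitrogen lone pair pushing toward C1 while the carboxyl carbon slides over to C3. The transfer of the carboxyl group should therefore come ahead of the ring closure, which was expected only once charge separation had developed. The forecaster concluded that the single transition state would sit at the migration event, near the middle of the path. Ring closure was expected to trail as a distinct second phase, so that the path would run in two stages.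

Two conventions are needed for what the calculation found: unless something else is named, an energy here is an electronic energy at B3LYP-D3(BJ)/def2-SVP in the gas phase, and a barrier is counted from the minimum at the reactant end of the path, and by bond order is meant the Wiberg bond order in the IAO basis.

At the reactant end, the matter of interest is where the carboxyl carbon stands relative to its old and its new partner, and how close C1 and C6 already are: 4% into the stretch of the path in which the bonds change, the electronic energy at B3LYP-D3(BJ)/def2-SVP in the gas phase stands at 43.9 kcal/mol above the minimum at the reactant end of the path; C7-C3 is 2.30 Å long (bond order 0.07), C1-C6 is 2.09 Å long (0.06), C7-C1 is 1.52 Å long (0.93).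

Where on this stretch does the top of the path lie? The calculation answers that the transition state comes at 58% of the stretch of the path in which the bonds change. As to its position, the blind forecast that the transition state would be central holds: judged by how far the bond changes have come, the transition state is central. The height of the climb comes out as a 99.0 kcal/mol barrier in electronic energy above the minimum at the reactant end of the path at B3LYP-D3(BJ)/def2-SVP in the gas phase. A single-point refinement on the same geometries yields a 91.4 kcal/mol barrier in electronic energy above the minimum at the reactant end of the path at ωB97M-V/def2-TZVP//B3LYP-D3(BJ)/def2-SVP in the gas phase. Against these values, the blind forecast of 55.0 kcal/mol for the barrier in electronic energy above the minimum at the reactant end of the path at B3LYP-D3(BJ)/def2-SVP in the gas phase came out 44.0 kcal/mol too low.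

Do the two new bonds change at one time or in sequence? For the bond from the carboxyl carbon, C7-C3 reaches half of its change at 38% of the stretch of the path in which the bonds change, whereas C1-C6 reaches half of its change at 61% of that stretch. The blind forecast that C7-C3 would change before C1-C6 along the path holds: along the path C7-C3 changes before C1-C6. Concerning the shape of the path, the forecast that the path would run in two stages does not hold: the path runs in one stage.

What remains is the product end, where the three-membered ring and the carboxymethyl arm can be inspected: 100% into the stretch of the path in which the bonds change, the electronic energy at B3LYP-D3(BJ)/def2-SVP in the gas phase stands at 50.6 kcal/mol above the minimum at the reactant end of the path; C7-C3 is 1.52 Å long (bond order 0.95), C1-C6 is 1.49 Å long (0.92), C7-C1 is 2.16 Å long (0.09).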